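We start with what stands on the board before anything changes. The reactant is an acyl hydrazide: a carbonyl carbon bound to a hydrazine nitrogen that bears one hydrogen, and to a carbon carrying an amino group and a hydroxyl group. The whole reaction is `N[NH:5][C:8](=O)[CH:6](N)O>>N[CH2:6]O.N[N:5]=[C:8]=O`. One bond forms, C6-H5, and two bonds break, N5-H5 and C6-C8, within a ring of four reacting atoms. In the calculation, where the path ends, the product molecules lie side by side in one complex.

Bond by bond, the Wiberg order (IAO basis, at B3LYP-D3(BJ)/def2-SVP) at the reactant end of the path, then at the transition state, then at the product end: C6-H5 0.00, 0.34, 0.94; N5-H5 0.86, 0.40, 0.00; C6-C8 0.90, 0.33, 0.00; N5-C8 1.23, 1.48, 1.98.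

C6-C8 is the bond between the carbonyl carbon and the carbon bearing the amino and hydroxyl groups, and C6-H5 is the bond that this same carbon makes to the hydrogen arriving from nitrogen. The computed orders show that at the transition state C6-C8, which breaks, has gone through 63% of its change in bond order, the most among the bonds that form or break, and C6-H5, which forms, through 36%, the least.

In the mode that belongs to the single imaginary frequency of 1848i cm-1 at the transition state, C6-H5 has the largest share of the stretching of the three forming and breaking bonds: 65%.

In e, and once more in the order reactant end of the path, transition state, product end, the named atoms bear these IAO charges, at B3LYP-D3(BJ)/def2-SVP: H5 0.28, 0.28, 0.14; N5 -0.24, -0.29, -0.23; C8 0.39, 0.45, 0.46; C6 0.14, 0.00, 0.06.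

C6 is the carbon that ends up in the aminomethanol product, still flanked by its amino nitrogen and its hydroxyl oxygen. On the computed charges, among the named atoms C6 has become more negative by 0.14 e on the way to the transition state, more than any other.

Reactant end of the path, transition state, product end: in that order, the sum of the Wiberg orders of the changing bonds that end at one atom: C6 (C6-H5 and C6-C8): 0.90, 0.67, 0.94, the transition state's the lowest of the three.

For the passage of H5 from N5 to C6 across this four-membered ring, the calculation gives a 93.8 kcal/mol barrier in electronic energy above the minimum at the reactant end of the path at ωB97M-V/def2-TZVP//B3LYP-D3(BJ)/def2-SVP in the gas phase.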